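`C[C@@:2]12CC[C@@H:1]([CH:9]=[N:5]1)[N:4]=[N:3]2>>C[C:2]1=[N:5][CH:9]=[CH:1]CC1.[N:4]#[N:3]`

`C[C@@:2]12C[C@@H]([N+](=O)[O-])[C@@H:1]([CH:9]=[N:5]1)[N:4]=[N:3]2>>C[C:2]1=[N:5][CH:9]=[CH:1][C@H]([N+](=O)[O-])C1.[N:4]#[N:3]`

The two reactions drawn here belong to one class: read from left to right, each is a retro-Diels-Alder loss of dinitrogen from the bridged adduct of an azine and an alkene or allene.

One substituent separates the two reactants: where the hydrogen member carries a hydrogen atom, the nitro member carries a nitro group. The group stands on the bridge carbon directly bonded to C1, next to an atom that loses a bond, and that bridge carbon itself neither gains nor loses a bond. Each reactant is a bridged bicycle of eight ring atoms, with three two-atom bridges between two bridgehead carbons. The bridgeheads are C1, which bears a hydrogen atom, and C2, which bears a methyl group. One bridge is N3-N4, drawn as a double bond, with N3 on C2 and N4 on C1. Another is C9-N5, also drawn as a double bond, with C9 on C1 and N5 on C2. The third is a chain of two carbon atoms. In both members C2-N3 and N4-C1 break, and the drawing shows no new bond between atoms that were apart. N3 and N4 end up as dinitrogen, drawn with a triple bond. In the other product, C2-N5 and C1-C9 are drawn as double bonds and C9-N5 as a single bond. That product is a six-membered ring holding one nitrogen atom, and it keeps the methyl group and, in the nitro member, the nitro group.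

All barriers here come from one level, B3LYP-D3(BJ)/def2-SVP, in the gas phase; one set of geometries, from B3LYP-D3(BJ)/def2-SVP, serves both kinds of energy, and the harmonic frequencies come from there too; at 1.0 kcal/mol or less a gap counts as too close to call; a barrier means, for both members, the height above the reactant at its lowest located minimum; 298.15 K and 1 atm, ideal gas, are the conditions of the free energies.

In electronic energy the calculation gives 7.1 kcal/mol for the hydrogen member and 5.9 kcal/mol for the nitro member: the nitro member has the lower barrier, by 1.2 kcal/mol.

In free energy one finds a barrier of 5.0 kcal/mol for the hydrogen member and of 3.9 kcal/mol for the nitro member; the gap is 1.1 kcal/mol, and the lower barrier is the nitro member's.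

Going from electronic energy to free energy, the barrier of the hydrogen member moves by -2.1 kcal/mol, that of the nitro member by -2.0 kcal/mol; the gap between the two, counted as the nitro member's barrier less the hydrogen member's, changes from -1.2 kcal/mol to -1.1 kcal/mol, by 0.1 kcal/mol.

Taking the counted pairs of the class together, 416 pairs of 385 reactions, barriers move by 2.2 kcal/mol in the median, gaps by 0.1 kcal/mol, each taken without its sign; in eight of ten pairs the gap moves by 0.3 kcal/mol at most; of the 71 pairs whose gap is called in electronic energy, the order in free energy is the same in 44, the reverse in none and too close to call in 27; this pair is among those counted.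

When a further pair of the class is taken up, the estimate of the gap in free energy is the gap in electronic energy, to within 0.3 kcal/mol in eight cases of ten; a barrier by itself moves by 2.2 kcal/mol in the median, at least twice as far as a gap (0.1 kcal/mol); how true the harmonic treatment is lies outside these numbers.

Here the gap moves by 0.1 kcal/mol, which is within the allowance of 0.3 kcal/mol; the order of the two holds, with the nitro member the lower in electronic energy as in free energy.

How often such an estimate holds was counted on some computed cases of the class; for further cases it may hold less often.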